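`N#CC[N:6]=[N+:7]=[N-:4].C[C:8](C#N)=[CH2:5]`

Let me trace the ring. Five reacting atoms make it up at the transition state: N6, N7, N4, C8, C5. Three of them come from the azide `N#CC[N:6]=[N+:7]=[N-:4]`. Two come from the alkene `C[C:8](C#N)=[CH2:5]`. The ring they close is that of `C[C@:8]1(C#N)[N:4]=[N:7][N:6](CC#N)[CH2:5]1`.

I take the azide atom by atom. N6 carries the cyanomethyl group. N7 is the middle nitrogen and bears the formal positive charge. N4 is the terminal nitrogen and bears the formal negative charge. Now the alkene. C5 is the methylene end. C8 carries a methyl group and a cyano group.

Which bonds must change? N6-C5 forms. N4-C8 forms. Those are the two new bonds. Inside the partners, C5-C8 drops to a single bond. N6-N7 drops to a single bond as well. N7 and N4 stay linked in the product ring. C8 ends up with four different neighbours, so it becomes a stereocentre.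

My questions are these. How long are the two new contacts at the reactant end of the path? Where on the path does the transition state lie? Do the bond changes come in one stage or in several? How high is the barrier? Where do the two new bonds stand at the product end?

I fix the conventions before any number. For the bonds, bond orders are Wiberg bond orders in the IAO basis. For the energies, energies are given in electronic energy at B3LYP-D3(BJ)/def2-SVP in the gas phase, unless something else is named, and a barrier is counted from the complex of the two partners.

I start at the reactant end and look at the two gaps between the partners, from N6 to C5 and from N4 to C8. In the calculation, 4% into the stretch of the path in which the bonds change, the electronic energy at B3LYP-D3(BJ)/def2-SVP in the gas phase stands at 9.7 kcal/mol above the complex of the two partners; N6-C5 is 2.46 Å long (bond order 0.08), N4-C8 is 2.64 Å long (0.05).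

Next I look for the top of the path. The computed path shows that the transition state comes at 42% of the stretch of the path in which the bonds change. As for its character, judged by how far the bond changes have come, the transition state is early.

Now the shape of the change. According to the calculation, along the path the bonds change in one stage. I also want to know where each new bond stands midway through its own change. For one contact, N6-C5 reaches half of its change at 49% of the stretch of the path in which the bonds change. For the other, N4-C8 reaches half of its change at 56% of that stretch.

Now the height. The path's own level yields a barrier in electronic energy above the complex of the two partners at B3LYP-D3(BJ)/def2-SVP in the gas phase that comes to 18.9 kcal/mol. A single point on the same geometry yields a barrier in electronic energy above the complex of the two partners at ωB97M-V/def2-TZVP//B3LYP-D3(BJ)/def2-SVP in the gas phase that comes to 23.1 kcal/mol.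

I finish at the product end and look once again at the two ring-closing contacts and at the energy. There, 98% into the stretch of the path in which the bonds change, the electronic energy at B3LYP-D3(BJ)/def2-SVP in the gas phase stands at 12.8 kcal/mol below the complex of the two partners; N6-C5 is 1.51 Å long (bond order 0.94), N4-C8 is 1.66 Å long (0.85).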